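`O=[c:5]1[o:3][c:6](-c2ccccc2Cl)[n:7][s:8]1>>O=[C:5]=[O:3].Clc1ccccc1[C:6]#[N+:7][S-:8]`

`O=[c:5]1[o:3][c:6](-c2ccc(Cl)cc2)[n:7][s:8]1>>O=[C:5]=[O:3].Clc1ccc([C:6]#[N+:7][S-:8])cc1`

Taken from left to right as drawn, the one reaction is a loss of carbon dioxide from a 1,3,4-oxathiazol-2-one to a nitrile sulfide and so is the other.

Both reactions have one molecule on the left-hand side and two on the right-hand side. On the left stands a neutral five-membered ring whose atoms, in order round it, are C5, O3, C6, N7 and S8, with a carbonyl oxygen on C5 and a chlorophenyl group on C6. On the right stand carbon dioxide, which holds C5 and O3, and a nitrile sulfide, an open chain of C6, N7 and S8 with the chlorophenyl group on C6. The ring bonds C6-O3 and S8-C5 are gone on the right-hand side, and no pair of atoms is newly joined. C5-O3 rises to a double bond in carbon dioxide. C6-N7 is drawn as a triple bond on the right-hand side, and the nitrile sulfide carries a formal positive charge on N7 and a formal negative charge on S8. The one change between the reactions is the place of the chlorine on the phenyl ring. In the 2-chlorophenyl member the chlorine stands on the ring carbon next to the one bonded to C6, three bonds from C6. In the 4-chlorophenyl member it stands on the ring carbon opposite that one, five bonds from C6. Those positions are the same on the left-hand and right-hand sides.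

For both members the reaction energy is taken between the separate, relaxed molecules of the two sides, right-hand side less left-hand side; two reaction energies within 1.0 kcal/mol of each other are too close to call; otherwise the more negative one is named as the lower; neither the level nor the medium changes: each number is a reaction energy at B3LYP-D3(BJ)/def2-SVP in the gas phase; the same structures, optimised at B3LYP-D3(BJ)/def2-SVP, are used for both kinds of energy, and the harmonic frequencies come from that level; each free energy is that of ideal gases at 1 atm and 298.15 K; two product molecules have more free motion than the one reactant had, and only the free energy counts that gain of entropy.

For the reaction energy in electronic energy the calculation returns 10.4 kcal/mol for the 2-chlorophenyl member and 14.8 kcal/mol for the 4-chlorophenyl member: the 2-chlorophenyl member is lower in reaction energy by 4.4 kcal/mol.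

In free energy the 2-chlorophenyl member shows a reaction energy of -3.2 kcal/mol, the 4-chlorophenyl member one of 1.1 kcal/mol, so that the 2-chlorophenyl member lies 4.3 kcal/mol lower.

The difference, the 4-chlorophenyl member's reaction energy less the 2-chlorophenyl member's, is itself a reaction energy: that of a formal exchange, the 4-chlorophenyl member's reaction run forwards and the 2-chlorophenyl member's run backwards.

On going from electronic energy to free energy the reaction energy of the 2-chlorophenyl member shifts by -13.6 kcal/mol, the one of the 4-chlorophenyl member by -13.7 kcal/mol; the difference was +4.4 kcal/mol and becomes +4.3 kcal/mol: a change of 0.1 kcal/mol.

The count for this class covers 189 pairs built from 157 reactions: 0.2 kcal/mol is the median size of a difference's change, 14.0 kcal/mol that of a reaction energy's shift; in eight pairs out of ten the change is 0.5 kcal/mol or less; for the 50 pairs that can be ranked in electronic energy, the ranking in free energy is the same in 43, reversed in none and too close to call in 7; this pair was itself counted.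

Looking ahead to the next pair of this class, carry the difference in electronic energy over unchanged; eight times out of ten the difference in free energy lies within 0.5 kcal/mol of that; in 43 of the 50 ranked pairs the lower member stays the same; for a single reaction energy the median shift is 14.0 kcal/mol, two times the difference's 0.2 kcal/mol or more; whether the harmonic treatment is right in itself, these counts do not say.

This pair's own difference changes by 0.1 kcal/mol between the two settings, within the rule's 0.5 kcal/mol; the 2-chlorophenyl member stays the lower member, in electronic energy and in free energy.

How often such an estimate holds was counted on some computed cases of the class; for further cases it may hold less often.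

On the same geometries ωB97M-V/def2-TZVP gives electronic reaction energies of +17.9 kcal/mol for the 2-chlorophenyl member and +22.3 kcal/mol for the 4-chlorophenyl member. In free energy that makes +4.3 kcal/mol for the 2-chlorophenyl member, so the sign there depends on the level.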